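Notes to self, the step as drawn: `c1(c(OC)cc(cc1)/[CH:6]=[CH:8]/[C:4](=O)CC(=O)C)OCc1ccccc1.COC(=O)C[S-:5]>>C(/[C:4](=[CH:8]\[C@@H:6](c1cc(c(OCc2ccccc2)cc1)OC)[S:5]CC(=O)OC)[O-])C(=O)C`

The forecaster thought of a soft sulfur anion attacking C6 and pushing charge through C8 onto the oxygen on C4. The drawing shows a conjugate addition of a thiolate to an unsaturated carbonyl compound. The forecaster was given the structures, the bonds that change, the method and the questions, and no number.

Reading the drawing: S5 carries the negative charge in the thioglycolate thiolate, C6 carries the aryl ring, and C6-S5 forms. In the product the oxygen on C4 carries the negative charge.

The forecaster reasoned that this addition should be less easy than one to a simple unsaturated ketone. The aryl ring on C6 should lose its conjugation as C6 pyramidalizes, and C6 should be less electrophilic. The forecaster judged the thiolate to be a stabilized and only moderately basic anion. It expected the nearby ester group to draw off some of that charge. The forecaster expected the addition to be close to thermoneutral in the gas phase or only mildly downhill.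

The forecaster argued that the carbonyl on C4 would be a good acceptor. The methylene bearing the second ketone should stabilize the developing enolate inductively. The forecaster reasoned that in the gas phase the anion would sit bound to the acidic methylene and vinyl hydrogens. Some of that binding would have to be given up at the transition state. The forecaster concluded with a single figure for the barrier.

The forecaster reasoned that a polarizable anion would begin bonding at a distance, so C6-S5 should be long at the transition state. With near-thermoneutral energetics the transition state should be neither very early nor very late. The forecaster concluded with a single length for C6-S5.

Now the calculation. A neural network potential named OrbMol v2 supplied the energies and structures. The potential approximates ωB97M-V with def2-TZVPD. Geometries and energies both carry a correction from a small network taught on similar steps at the potential's target DFT level. The scale is gas-phase electronic energy, from the complex of the two partners.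

The climb comes out as a barrier of 6.9 kcal/mol. The blind forecast of 9.0 kcal/mol for the barrier ended up 2.1 kcal/mol too high. Next comes a 4.8 kcal/mol reaction energy, from the first minimum to the last. At this level, and measured from the complex, the addition comes out more uphill than the forecaster's guess of close to thermoneutral or mildly downhill. The barrier starts from a single arrangement and conformer of the partners, and a lower one is not ruled out.

Now the bonds. GFN2-xTB supplied the Wiberg bond orders and the charges. The saddle point carries a bond order of 0.48 for C6-S5 in the transition structure, beside a bond order of 1.35 for C6-C8 and a bond order of 1.29 for C8-C4. Between the two partners, the thioglycolate thiolate has given up electron density at the transition state, and the substrate has taken up electron density at the transition state.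

Now the length of the new bond. The product side has C6-S5 measuring 1.93 Å at the product end of the path, and the saddle point has C6-S5 at 2.23 Å in the transition structure. The guess of 2.40 Å for C6-S5 ended up 0.17 Å too long. In one direction, forward or back, the barrier lies near the error of the method. The saddle point lies below the separated partners.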